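Look at the two molecules on the board, and begin with what sits on the atoms that will react. In `CC(C)[C:4]#[N+:1][O-:7]` the isopropyl group stands on C4, C4 is joined to N1, and N1 carries O7, the oxygen with the formal negative charge. The reacting ends of this chain are C4 and O7. In `C/[CH:6]=[CH:9]/[N+](=O)[O-]` the double bond runs between C6 and C9. C6 carries a methyl group and a hydrogen, and C9 carries the nitro group and a hydrogen.

What can these two partners do? C4 and O7 must each find one carbon of the double bond, and you have exactly two ways to pair them. On the nitro-bearing carbon at carbon path, C4-C9 and O7-C6 form, and the nitro group ends up on the ring carbon joined to C4: `CC(C)[C:4]#[N+:1][O-:7].C/[CH:6]=[CH:9]/[N+](=O)[O-]>>CC(C)[C:4]1=[N:1][O:7][C@H:6](C)[C@H:9]1[N+](=O)[O-]`. On the nitro-bearing carbon at oxygen path, C4-C6 and O7-C9 form, and the nitro group ends up on the ring carbon joined to O7: `CC(C)[C:4]#[N+:1][O-:7].C/[CH:6]=[CH:9]/[N+](=O)[O-]>>CC(C)[C:4]1=[N:1][O:7][C@H:9]([N+](=O)[O-])[C@H:6]1C`. Each product holds a ring of five atoms, made of C4, N1, O7, C6 and C9. In both products C6-C9 drops to a single bond, and C4-N1 drops from a triple to a double bond.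

What would you expect from the drawing alone? The forecaster reasoned that the nitro group should polarise the double bond and leave C6 depleted of electron density. The forecaster argued that bonding C4 to C9 would place developing character on C6 next to the methyl group. It also reasoned that the nitro group on C9 would stabilise the new ring carbon. The forecaster thought that pairing C4 with C6 would press the isopropyl group against the methyl group. Putting O7 on C6 should keep the methyl group away from the isopropyl end. The forecaster expected that the nitro-bearing carbon at carbon path would have the lower barrier, and it guessed a figure for the gap.

For the energies that come next, barriers are counted from the separated molecules; unless something else is named they are given in electronic energy, in the gas phase, at ωB97M-V/def2-TZVP//B3LYP-D3(BJ)/def2-SVP. Regarding the ordering of the two paths, the blind forecast that the nitro-bearing carbon at carbon path would have the lower barrier holds: the barrier in electronic energy above the separated molecules at ωB97M-V/def2-TZVP//B3LYP-D3(BJ)/def2-SVP in the gas phase on the nitro-bearing carbon at carbon path, 8.7 kcal/mol, is lower than that on the nitro-bearing carbon at oxygen path, 12.4 kcal/mol. The blind forecast of 2.0 kcal/mol for the gap by which the nitro-bearing carbon at carbon path would lie below the other, both barriers taken in electronic energy above the separated molecules at ωB97M-V/def2-TZVP//B3LYP-D3(BJ)/def2-SVP in the gas phase, came out 1.7 kcal/mol too small, which counts as a hit.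

What do the two saddle points look like? Begin with the pairing of C4 with C9 and O7 with C6. The reacting atoms form a ring of five atoms, and the optimised structure shows lengths of 2.23 Å for C4-C9 and 2.14 Å for O7-C6 at the transition state of the nitro-bearing carbon at carbon path. To follow the bonds you need a scale: bond orders are Wiberg bond orders in the IAO basis, at B3LYP-D3(BJ)/def2-SVP. How far have they come? On this scale, the two forming bonds have made 30% of their change in bond order on average at the transition state of the nitro-bearing carbon at carbon path, and O7-C6 and C4-C9 are about equally far along at the transition state of the nitro-bearing carbon at carbon path.

Now turn to the other pairing, C4 with C6 and O7 with C9. Here the saddle point shows lengths of 2.09 Å for C4-C6 and 2.32 Å for O7-C9 at the transition state of the nitro-bearing carbon at oxygen path. Read the same way, the two forming bonds have made 29% of their change in bond order on average, and at the transition state of the nitro-bearing carbon at oxygen path, C4-C6 is further along than O7-C9. And where do these saddle points stand on their paths? The transition state is early in both paths.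

Now you can set the two paths side by side. The nitro-bearing carbon at carbon path is favoured over the nitro-bearing carbon at oxygen path, of the paths computed. What is the size of the gap? The barrier in electronic energy above the separated molecules at ωB97M-V/def2-TZVP//B3LYP-D3(BJ)/def2-SVP in the gas phase of the nitro-bearing carbon at carbon path lies 3.7 kcal/mol below that of the nitro-bearing carbon at oxygen path.

Where do the two saddle points differ? Start with overall progress: the mean share of their change in bond order that the two forming bonds have made at the transition state of the nitro-bearing carbon at oxygen path, 29%, and that at the transition state of the nitro-bearing carbon at carbon path, 30%, are about the same. And how evenly do the two new bonds advance within each structure? The synchronicity at the transition state of the nitro-bearing carbon at oxygen path, 0.73, is smaller than that at the transition state of the nitro-bearing carbon at carbon path, 0.95.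

What about the two products? The reaction energy in electronic energy between the separate, relaxed molecules of the two sides at ωB97M-V/def2-TZVP//B3LYP-D3(BJ)/def2-SVP in the gas phase on the nitro-bearing carbon at oxygen path, -49.0 kcal/mol, is lower than that on the nitro-bearing carbon at carbon path, -47.9 kcal/mol.

One comparison remains. The barrier in electronic energy above the separated molecules at B3LYP-D3(BJ)/def2-SVP in the gas phase on the nitro-bearing carbon at oxygen path, 7.2 kcal/mol, is higher than that on the nitro-bearing carbon at carbon path, 3.9 kcal/mol.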